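Question: trace the step `[BH3-:9][NH3+:4].Brc1ccc([N:2]=[CH2:7])cc1>>[BH2:9][NH2:4].Brc1ccc([NH:2][CH3:7])cc1` along its path from the reactant end to the product end, naming the bonds that change, the height of the barrier and the place of the transition state.

On the left stand two molecules. In the first, B9 and N4 are bonded to each other. B9 bears H9, two other hydrogens and a formal negative charge, and N4 bears H4, two other hydrogens and a formal positive charge. In the second, N2 is joined by a double bond to C7, a methylene end, and N2 also sits on a benzene ring that carries a bromine on the carbon opposite. The two hydrogens that move are H4 and H9: H4 goes from N4 to N2, and H9 goes from B9 to C7. Two bonds form, H4-N2 and H9-C7. Two bonds break, H4-N4 and B9-H9. C7-N2 drops to a single bond. On the right, N2 bears the former H4, C7 is then the carbon of a methyl group that includes H9, and B9 and N4 keep two hydrogens each. The ring and its bromine take part in none of the drawn bond changes.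

The step drawn here, read from left to right, is a transfer of two hydrogens from an amine borane to an imine. The path runs in one stage.

The path can now be followed. What follows is electronic energy at B3LYP-D3(BJ)/def2-SVP in the gas phase wherever nothing else is named, with each barrier counted from the complex of the two partners. Bond orders are Wiberg bond orders in the IAO basis.

The atoms to look at are H4 and H9, each with its old and its new partner. At 5% of the stretch of the path in which the bonds change the electronic energy at B3LYP-D3(BJ)/def2-SVP in the gas phase is 6.8 kcal/mol above the complex of the two partners, with H4-N2 at 1.74 Å (bond order 0.12), H9-C7 at 1.96 Å (0.08), H4-N4 at 1.05 Å (0.78), B9-H9 at 1.23 Å (0.88).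

How high is the barrier that this step has to pass? The calculation gives a 13.0 kcal/mol barrier in electronic energy above the complex of the two partners at B3LYP-D3(BJ)/def2-SVP in the gas phase. Beside it stands a 17.6 kcal/mol barrier in electronic energy above the complex of the two partners at ωB97M-V/def2-TZVP//B3LYP-D3(BJ)/def2-SVP in the gas phase.

Where on the path does the transition state stand? The transition state lies at 43% of the stretch of the path in which the bonds change.

How far have the bond changes come there? Judged by how far the bond changes have come at the transition state, 36% on average (under 40% early, over 60% late), the transition state is early; the per cent of the stretch says where it lies on the way, which is another measure.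

The bonds to read now are H4-N4 and B9-H9, the two that break, beside H4-N2 and H9-C7, the two that form. At 97% of the stretch of the path in which the bonds change the electronic energy at B3LYP-D3(BJ)/def2-SVP in the gas phase is 18.1 kcal/mol below the complex of the two partners, with H4-N2 at 1.02 Å (bond order 0.87), H9-C7 at 1.11 Å (0.87), H4-N4 at 2.12 Å (0.03), B9-H9 at 1.90 Å (0.07).

At 97% of that stretch the path is not yet at its end: the energy there lies 11.6 kcal/mol above the minimum at the product end of the path. For the step as drawn, the calculation finds a -29.7 kcal/mol reaction energy in electronic energy between the minima at the two ends of the path at B3LYP-D3(BJ)/def2-SVP in the gas phase.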